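`C[C:8]#[N+:9][O-:6].CO/[CH:5]=[CH:3]/C#N`

How high is the barrier of this step, and which number do people mean by "the barrier"?

Let us start from the drawing. In `CO/[CH:5]=[CH:3]/C#N`, C5 carries the methoxy group and C3 carries the cyano group. C8 in `C[C:8]#[N+:9][O-:6]` carries a methyl group and is joined through N9 to O6. C8-C3 and O6-C5 are the two new bonds, and the ring of `CO[C@@H]1ON=C(C)[C@H]1C#N` holds five atoms.

The step drawn here, read from left to right, is a 1,3-dipolar cycloaddition of a nitrile oxide to an alkene.

The forecaster reasoned that the cyano group would lower the acceptor orbital of the alkene and that the methoxy group would raise its donor orbital. The forecaster expected an easy addition with both frontier interactions strengthened. The forecaster judged the nitrile oxide to be a high-energy dipole. The forecaster reasoned that turning a carbon-carbon pi bond and the pi system of the dipole into two sigma bonds and a ring should be exothermic.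

For the numbers, one convention comes first: what follows is electronic energy at ωB97M-V/def2-TZVP on geometries from B3LYP-D3(BJ)/def2-SVP in the gas phase wherever nothing else is named, with each barrier counted from the separated molecules. For the climb to the saddle point the calculation finds a barrier of 12.1 kcal/mol in electronic energy above the separated molecules at ωB97M-V/def2-TZVP//B3LYP-D3(BJ)/def2-SVP in the gas phase. The blind forecast of 12.0 kcal/mol for the barrier in electronic energy above the separated molecules at ωB97M-V/def2-TZVP//B3LYP-D3(BJ)/def2-SVP in the gas phase came out 0.1 kcal/mol too low, which counts as a hit. Across the whole step to `CO[C@@H]1ON=C(C)[C@H]1C#N` comes a reaction energy of -46.3 kcal/mol in electronic energy between the separate, relaxed molecules of the two sides at ωB97M-V/def2-TZVP//B3LYP-D3(BJ)/def2-SVP in the gas phase. The blind forecast of -45.0 kcal/mol for the reaction energy in electronic energy between the separate, relaxed molecules of the two sides at ωB97M-V/def2-TZVP//B3LYP-D3(BJ)/def2-SVP in the gas phase came out 1.3 kcal/mol too high, which counts as a hit.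

Now keep the saddle point and change the kind of energy. Adding zero-point energy gives a barrier of 12.6 kcal/mol in electronic energy with zero-point energy above the separated molecules at ωB97M-V/def2-TZVP//B3LYP-D3(BJ)/def2-SVP in the gas phase. Enthalpy gives a barrier of 12.1 kcal/mol in enthalpy above the separated molecules at ωB97M-V/def2-TZVP//B3LYP-D3(BJ)/def2-SVP in the gas phase. Passing to free energy, the calculation arrives at a barrier of 24.0 kcal/mol in free energy (harmonic, 1 atm) above the separated molecules at ωB97M-V/def2-TZVP//B3LYP-D3(BJ)/def2-SVP in the gas phase. Treating the low modes differently brings a barrier of 24.4 kcal/mol in free energy (low modes after Grimme, 1 atm) above the separated molecules at ωB97M-V/def2-TZVP//B3LYP-D3(BJ)/def2-SVP in the gas phase.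

For dissolved molecules, the standard state of a free energy is the reference concentration, unit molarity for each species, at which that free energy is quoted. On that footing the harmonic treatment gives a barrier of 22.1 kcal/mol in free energy (harmonic, 1 M) above the separated molecules at ωB97M-V/def2-TZVP//B3LYP-D3(BJ)/def2-SVP in the gas phase. The low-mode treatment then gives a barrier of 22.5 kcal/mol in free energy (low modes after Grimme, 1 M) above the separated molecules at ωB97M-V/def2-TZVP//B3LYP-D3(BJ)/def2-SVP in the gas phase.

Next, hold the geometries fixed and change the method: keeping the structures of the saddle point and of the minima on both sides as B3LYP-D3(BJ)/def2-SVP gave them, the barrier in electronic energy above the separated molecules in the gas phase is 8.5 kcal/mol at B3LYP-D3(BJ)/def2-SVP, 7.2 kcal/mol at B3LYP-D3(BJ)/6-31G(d), 12.8 kcal/mol at M06-2X/6-311+G(d,p), 11.9 kcal/mol at M06-2X/6-31G(d) and 12.1 kcal/mol at ωB97M-V/def2-TZVP. Each of these can also be read as a step away from the geometry's own level. To begin with, in electronic energy in the gas phase, the change from B3LYP-D3(BJ)/def2-SVP to B3LYP-D3(BJ)/6-31G(d)//B3LYP-D3(BJ)/def2-SVP lowers the barrier, counted from the separated molecules, by 1.3 kcal/mol. Then, in electronic energy in the gas phase, the change from B3LYP-D3(BJ)/def2-SVP to M06-2X/6-31G(d)//B3LYP-D3(BJ)/def2-SVP raises the barrier, counted from the separated molecules, by 3.4 kcal/mol. Finally, in electronic energy in the gas phase, the change from B3LYP-D3(BJ)/def2-SVP to M06-2X/6-311+G(d,p)//B3LYP-D3(BJ)/def2-SVP raises the barrier, counted from the separated molecules, by 4.3 kcal/mol.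

Last comes the surrounding medium. Take acetonitrile: going from the gas phase to a conductor-like polarizable continuum model of acetonitrile at B3LYP-D3(BJ)/def2-SVP, in electronic energy, raises the barrier, counted from the separated molecules, by 3.5 kcal/mol. With the second model of that solvent, going from the gas phase to the SMD (solvation model based on density) continuum model of acetonitrile at B3LYP-D3(BJ)/def2-SVP, in electronic energy, raises the barrier, counted from the separated molecules, by 3.4 kcal/mol. Take toluene: going from the gas phase to a conductor-like polarizable continuum model of toluene at B3LYP-D3(BJ)/def2-SVP, in electronic energy, raises the barrier, counted from the separated molecules, by 1.8 kcal/mol. With its second model, going from the gas phase to the SMD (solvation model based on density) continuum model of toluene at B3LYP-D3(BJ)/def2-SVP, in electronic energy, raises the barrier, counted from the separated molecules, by 2.6 kcal/mol.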